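`c1cc([C:4]2=[CH:2][C@@H:9]([B:8]3OCCO3)[CH:7]=[CH:3]2)ccn1`

Let us begin with what sits where on this five-membered carbon ring. C9 carries the boryl group through B8, and B8 carries two oxygen atoms. The neighbours of C9 in the ring are C2 and C7, each a doubly bonded carbon as we draw it. C2 is joined to C4, the carbon that carries the pyridyl group, and C3 links C4 to C7.

Here is the step on our board: `c1cc([C:4]2=[CH:2][C@@H:9]([B:8]3OCCO3)[CH:7]=[CH:3]2)ccn1>>c1cc([C:4]2=[CH:3][C@H:7]([B:8]3OCCO3)[CH:9]=[CH:2]2)ccn1`. B8-C7 forms and B8-C9 breaks. C9-C2 and C3-C4 each rise to a double bond, and C7-C3 and C4-C2 each drop to a single bond.

The step drawn here, read from left to right, is a [1,5]-sigmatropic shift of a boryl group around a cyclopentadiene ring.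

The two sides of this step are mirror images of one molecule, which a drawing without stereo marks does not show: the step is degenerate.

We now write a forecaster's reasoning on the board. The forecaster pictured B8 bridging the adjacent carbons C9 and C7 at the transition state. The forecaster reasoned that the two oxygen atoms would make the empty p orbital on boron a poorer acceptor and would raise the cost of that bridged geometry. The forecaster expected the pyridyl group on C4 to lower the barrier slightly. The forecaster guessed a figure for the barrier from these considerations. The forecaster argued that reactant and product would match in energy, so that the transition state should sit midway. It reasoned that B8-C9 would break and B8-C7 would form at the same instant. The forecaster concluded that the path would run in a single stage.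

Now we fix our terms: energies are given in electronic energy at B3LYP-D3(BJ)/def2-SVP in the gas phase and a barrier is counted from the minimum at the reactant end of the path, unless something else is named. For the bonds, by bond order is meant the Wiberg bond order in the IAO basis, by charge the IAO charge.

We keep our eyes on B8 between C7 and C9: once 26% of the stretch of the path in which the bonds change lies behind, the electronic energy at B3LYP-D3(BJ)/def2-SVP in the gas phase has come to 7.1 kcal/mol above the minimum at the reactant end of the path; B8-C7 measures 2.08 Å (bond order 0.18), B8-C9 measures 1.61 Å (0.80).

Where does the transition state lie? The transition state comes at 51% of the stretch of the path in which the bonds change. The blind forecast that the transition state would be central holds: at the transition state the two forming and breaking bonds stand, on average, at 51% of their change in bond order; under 40% counts as early and over 60% as late, so it is central; the per cent of the stretch measures something else, the place on the way.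

Do B8-C7 and B8-C9 change together, or one after the other? The blind forecast that the two bonds would change together along the path is left without a verdict here. As for the shape of the path, the forecast that the path would run in one stage holds: along the path the bonds change in one stage.

How high is the barrier? We find a barrier of 13.4 kcal/mol in electronic energy above the minimum at the reactant end of the path at ωB97M-V/def2-TZVP//B3LYP-D3(BJ)/def2-SVP in the gas phase. Beside it stands a barrier of 13.3 kcal/mol in electronic energy above the minimum at the reactant end of the path at B3LYP-D3(BJ)/def2-SVP in the gas phase. The blind forecast of 28.0 kcal/mol for the barrier in electronic energy above the minimum at the reactant end of the path at B3LYP-D3(BJ)/def2-SVP in the gas phase lies 14.7 kcal/mol over the calculated value.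

We return to B8 with C7 and C9 once more: once 97% of the stretch of the path in which the bonds change lies behind, the electronic energy at B3LYP-D3(BJ)/def2-SVP in the gas phase has come to 2.7 kcal/mol above the minimum at the reactant end of the path; B8-C7 measures 1.59 Å (bond order 0.85), B8-C9 measures 2.27 Å (0.10).

The point at 97% of that stretch is not the path's end: its energy stands 2.6 kcal/mol above the minimum at the product end of the path. The calculation gives a reaction energy of 0.1 kcal/mol in electronic energy between the minima at the two ends of the path at B3LYP-D3(BJ)/def2-SVP in the gas phase.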